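`Fc1cc(F)cc([C:8]2=[CH:1][C@@H:4]3O[C@H:3]2[CH:6]=[CH:7]3)c1`

A phenyl ring carrying two fluorine atoms, both meta to its link to C8, sits on C8 in the step `Fc1cc(F)cc([C:8]2=[CH:1][C@@H:4]3O[C@H:3]2[CH:6]=[CH:7]3)c1>>Fc1cc(F)cc(-[c:8]2[cH:1][cH:4]o[cH:3]2)c1.[CH:7]#[CH:6]`. The step drawn here, read from left to right, is a retro-Diels-Alder loss of an alkyne from a 7-oxanorbornadiene to a furan.

C8 is one end of the ring double bond C1-C8, and C1 at the other end bears a hydrogen. Next to these two carbons stand the bridgehead carbons C3 and C4. Each bridgehead bears one hydrogen and the bridging oxygen, and that oxygen joins C3 to C4. C3 is also bonded to C8 and C6, while C4 is also bonded to C1 and C7. C6 and C7 carry the second ring double bond, and each bears a hydrogen and no other group. The six carbons C1, C3, C4, C6, C7 and C8 make up a six-membered ring, and the oxygen spans it from C3 to C4. The phenyl ring on C8 is the one substituent on the bicycle apart from hydrogen.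

Two bonds break in this step: C4-C7 and C3-C6. No atoms that were apart become bonded. In the same step C6-C7 rises to a triple bond, and that pair of carbons leaves as acetylene, with a hydrogen on each carbon. C4-C1 rises to a double bond, C8-C3 rises to a double bond, and C1-C8 drops to a single bond. The new ring in the other product is the five-membered furan ring of the oxygen, C3, C8, C1 and C4, with the difluorophenyl group on C8 and a hydrogen on each of C1, C3 and C4.

On geometries from B3LYP-D3(BJ)/def2-SVP throughout: electronic energies in the gas phase, with barriers from the reactant at its lowest located minimum. From M06-2X/def2-TZVP to ωB97M-V/def2-TZVP this step's barrier goes from 38.0 kcal/mol to 41.6 kcal/mol: by +3.6 kcal/mol. Over 153 steps of the class, computed alike, that change has a median of +3.8 kcal/mol; its middle eight tenths run from +3.4 kcal/mol to +4.3 kcal/mol: this step lies inside that span. Add the class's median to a barrier at M06-2X/def2-TZVP: in eight of ten or more of these steps the sum lay within 0.5 kcal/mol of the barrier at ωB97M-V/def2-TZVP; on a next step of the class allow for as much. This step's own sum, 41.8 kcal/mol, misses its barrier at ωB97M-V/def2-TZVP by 0.2 kcal/mol: within the allowance.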